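A: Let us begin with what the forecaster could see and what stayed hidden. It had the two drawn structures, `[H]/N=[C:9](/N)[O:8]C[CH:3]=[O:7]` and `[H]/N=[C:9](/N)[O:7][CH:3]1C[O:8]1`, the list of bonds that change, and the level and medium. It had no energy, no length, no bond order from the calculation.

B: And what do the drawings alone say?

A: In the reactant O8 links C9 to a methylene carbon, and that carbon carries the aldehyde C3 with its oxygen O7. In the product the group on C9 hangs on O7, and O8 closes a three-membered ring with C3 and the methylene carbon. C3-O8 forms, C9-O7 forms, C9-O8 breaks. The double bond C3-O7 drops to a single bond.

B: How did the reasoning toward a barrier go?

A: The forecaster reasoned that O7 attacks C9 while O8 swings over to C3. The forecaster judged the departing carbon-oxygen bond to be a strong one. It thought that the aldehyde oxygen would be a weak attacker. It also expected a charge separation that nothing in the medium would soften. From these points the forecaster concluded that the climb should be costly.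

B: And the look of the saddle point?

A: The forecaster argued that the small ring should make the product the less stable end of the path. The forecaster inferred that the transition state should therefore look like the product. It expected the new bond from O8 to C3 to be already short there. It expected the bond from O8 to C9 to be stretched but still partly intact.

B: Good. Then start with geometry. Which atoms take part at the saddle point?

A: The reacting atoms C3, O7, C9 and O8 form a ring of four atoms at the transition state. For the closing bond of the small ring, the optimised structure has a C3-O8 distance of 1.82 Å at the transition state, on its way to a C3-O8 distance of 1.41 Å at the product end of the path.

B: How does that compare with what was put down beforehand?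

A: The blind forecast of 1.85 Å for C3-O8 at the transition state is 0.03 Å longer than the calculated value and counts as a hit.

B: Next the bond that gives way.

A: It starts from a C9-O8 distance of 1.38 Å at the reactant end of the path, and the saddle point shows a C9-O8 distance of 2.17 Å at the transition state. On this length, the forecast of 1.95 Å for C9-O8 is 0.22 Å shorter than the calculated value.

B: And the third one, from O7 to C9?

A: The calculation finds a C9-O7 distance of 1.98 Å, against a C9-O7 distance of 1.39 Å at the product end of the path. Set side by side, C9-O8 at the transition state, 2.17 Å, is longer than C9-O7, 1.98 Å.

B: Lengths are one measure. What about bond orders?

A: A convention is needed for that: bond orders are Wiberg bond orders in the IAO basis and charges are IAO charges, at B3LYP-D3(BJ)/def2-SVP. With it, C9-O8 has covered 79% of the way to its product bond order at the transition state. For the two new bonds, C3-O8 has covered 49% of the way to its product bond order, and C9-O7 has covered 30% of the way to its product bond order.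

B: What of the old carbonyl?

A: It keeps a C3-O7 bond order of 1.44.

B: Do the oxygens change in charge?

A: O8 goes from a charge of -0.35 e on O8 at the reactant end of the path to a charge of -0.54 e on O8 at the transition state. O7 goes from a charge of -0.35 e on O7 at the reactant end of the path to a charge of -0.50 e on O7 at the transition state.

B: And the sequence along the path?

A: Along the path the bonds change in one stage. Within it, along the path C3-O8 lags behind C9-O8, and along the path C9-O8 changes before C9-O7.

B: Where on the path does the saddle point then stand?

A: As a mean, the three forming and breaking bonds have made 53% of their change in bond order on average at the transition state. As to its position, the blind forecast that the transition state would be late does not hold: the transition state is central.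

B: Now the energies. How are they counted?

A: One statement covers them all: energies are given in electronic energy at ωB97M-V/def2-TZVP//B3LYP-D3(BJ)/def2-SVP in the gas phase, unless something else is named, and a barrier is counted from the minimum at the reactant end of the path. Between the two ends the computed result is a 17.6 kcal/mol reaction energy in electronic energy between the minima at the two ends of the path at ωB97M-V/def2-TZVP//B3LYP-D3(BJ)/def2-SVP in the gas phase.

B: And how high is the climb itself?

A: The path passes over a barrier in electronic energy above the minimum at the reactant end of the path at ωB97M-V/def2-TZVP//B3LYP-D3(BJ)/def2-SVP in the gas phase that comes to 69.4 kcal/mol.

B: Which leaves the figure named in advance.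

A: For the height, the blind forecast of 42.0 kcal/mol for the barrier in electronic energy above the minimum at the reactant end of the path at ωB97M-V/def2-TZVP//B3LYP-D3(BJ)/def2-SVP in the gas phase lies 27.4 kcal/mol under the calculated value.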